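Start with what sits on the reacting atoms in `CC(C)[C@H]1[C@H](C)[C@H:7]2[CH:2]=[CH:3][C@@H:8]1[C:5](=O)[O:1]2>>O=[C:5]=[O:1].CC(C)[C@H]1[C@H](C)[CH:7]=[CH:2][CH:3]=[CH:8]1`. The step drawn here, read from left to right, is a retro-Diels-Alder loss of carbon dioxide from the bicyclic adduct of a 2-pyrone and an alkene. Which groups do you find at the two bridgeheads? C7 bears a hydrogen and the ring oxygen O1, and the carbon next to it bears a methyl group. C8 bears a hydrogen and the carbonyl carbon C5, and the carbon next to it bears an isopropyl group. Those two substituted carbons are bonded to each other and make up one bridge between C7 and C8; another bridge is the ester unit of O1 and C5, and the third is the double bond between C2 and C3. What must go? Two bonds break, C8-C5 and C7-O1, and the ester bridge leaves as `O=[C:5]=[O:1]`, in which O1-C5 rises to a double bond. What is new in the other product, `CC(C)[C@@H]1[CH:8]=[CH:3][CH:2]=[CH:7][C@H]1C`? Its six-membered ring now holds a diene: C8-C3 rises to a double bond, C2-C7 rises to a double bond, and C3-C2 drops to a single bond. Gas phase, electronic energies, barriers from the reactant at its lowest located minimum; the geometries come from B3LYP-D3(BJ)/def2-SVP. This step's barrier is 32.4 kcal/mol at B3LYP/def2-SVP and 31.7 kcal/mol at B3LYP-D3(BJ)/def2-SVP: it moves by -0.7 kcal/mol. Of its class 244 steps are computed alike: for them that move has a median of -0.3 kcal/mol, and eight of ten lie between -0.7 kcal/mol and +0.2 kcal/mol: this step lies at the lower edge of that span. The class's median move is small, -0.3 kcal/mol, so it is the allowance that counts; take the barrier at B3LYP/def2-SVP of a next step computed alike and add the median of its class; the barrier at B3LYP-D3(BJ)/def2-SVP should lie within 0.5 kcal/mol of that: eight of ten or more of the counted steps lay inside. Left as it stands, this step's 32.4 kcal/mol at B3LYP/def2-SVP lies 0.7 kcal/mol from its barrier at B3LYP-D3(BJ)/def2-SVP; the class's median added gives a sum of 32.1 kcal/mol, 0.4 kcal/mol away: within the allowance. This step is one of the 244 steps counted. With the geometries unchanged, a better level, ωB97M-V/def2-TZVP, gives this step a barrier of 39.0 kcal/mol.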